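`C1CO[B:4]([CH2:3][CH:1]=[CH2:8])O1.C=C[CH:2]=[O:9]`

Groups at the reacting atoms, straight off the drawing: B4 carries two ring oxygens and the methylene carbon C3, and C2 carries O9, one hydrogen and a vinyl group. The whole reaction as drawn: `C1CO[B:4]([CH2:3][CH:1]=[CH2:8])O1.C=C[CH:2]=[O:9]>>C=C[C@@H:2]([CH2:8][CH:1]=[CH2:3])[O:9][B:4]1OCCO1`. The step drawn here, read from left to right, is an allylboration of an aldehyde. Left molecule, `[CH2:8]=[CH:1][CH2:3][B:4]1OCCO1`: a five-membered ring of boron, two oxygens and two methylene carbons, with an allyl chain on boron. That chain runs B4, C3, C1, C8, with the double bond between C1 and C8. C3 is the methylene attached to boron, C1 carries one hydrogen, and C8 is the terminal methylene. Right molecule, `C=C[CH:2]=[O:9]`: an aldehyde, with C2 double-bonded to O9. Its vinyl group is a bystander as drawn: neither of its carbons carries a label, and its double bond stands on both sides of the arrow. The ring on boron also comes through unchanged. Two bonds form: C8-C2 joins the terminal carbon of the chain to the aldehyde carbon, and B4-O9 joins boron to the aldehyde oxygen. One bond breaks: C3-B4 is lost. The drawn bond orders change as well: C1-C3 rises to a double bond, C8-C1 drops to a single bond, and O9-C2 drops to a single bond. At the saddle point, B4, C3, C1, C8, C2 and O9 make up a ring of six reacting atoms, in a boat shape. In the product, `[CH2:3]=[CH:1][CH2:8][C@H:2](C=C)[O:9][B:4]1OCCO1`, C2 is a new stereocentre bearing hydrogen, the vinyl group, O9 and C8; C3 is now a terminal methylene; and boron bears three oxygens, with O9 linking it to C2. Geometries from B3LYP-D3(BJ)/def2-SVP; on them electronic energies in the gas phase, barriers from the separated molecules. +2.8 kcal/mol: by so much this step's barrier moves from M06-2X/def2-TZVP, 12.2 kcal/mol, to ωB97M-V/def2-TZVP, 15.0 kcal/mol. The class's own record, 56 steps computed alike: a median move of +2.2 kcal/mol, eight of ten from +1.6 kcal/mol to +3.0 kcal/mol: this step lies inside that span. The barrier at M06-2X/def2-TZVP with the class's median added came within 0.8 kcal/mol of the barrier at ωB97M-V/def2-TZVP in eight of ten or more of these steps: allow for as much on a next step of the class. For this step the sum is 14.4 kcal/mol and the barrier at ωB97M-V/def2-TZVP 15.0 kcal/mol: 0.6 kcal/mol apart, within the allowance.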